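In `c1cncc(N2[CH2:8][CH:6]=[CH:7][CH2:4]2)c1>>c1cncc(-n2[cH:8][cH:6][cH:7][cH:4]2)c1.[H][H]`, the bond H8-H4 has to be made, and the bonds H8-C8 and C4-H4 have to be broken. The step drawn here, read from left to right, is a loss of dihydrogen from a five-membered ring (a 1,4-elimination across the ring). The reactant `[CH:7]1=[CH:6][CH2:8]N(c2cccnc2)[CH2:4]1` has a five-membered ring of one nitrogen and four carbons: the ring nitrogen is bonded to C8 and C4, C8 to C6 and C4 to C7, and C6 and C7 carry the ring's one double bond. C8 and C4 are methylene carbons, with H8 among the two hydrogens on C8 and H4 among the two on C4. The third substituent on the ring nitrogen is a pyridine ring, attached through the carbon next but one to the pyridine nitrogen. The products are dihydrogen, `[H][H]`, and `c1cncc(-n2[cH:8][cH:6][cH:7][cH:4]2)c1`, whose five-membered ring is a pyrrole. In that ring, C8-C6 gains double-bond character, C7-C4 gains double-bond character, and C6-C7 drops to a single bond, while C8 and C4 now bear one hydrogen each. Electronic energies in the gas phase, barriers from the reactant at its lowest located minimum; both levels on geometries from B3LYP-D3(BJ)/def2-SVP. Between M06-2X/def2-TZVP and ωB97M-V/def2-TZVP this step's barrier moves by -1.5 kcal/mol: from 56.9 kcal/mol to 55.4 kcal/mol. The median move among 266 steps of its class computed alike is -1.1 kcal/mol; eight of ten are found in the span from -1.7 kcal/mol to -0.9 kcal/mol: this step lies inside that span. For a next step of this class computed alike, add the class's median to its barrier at M06-2X/def2-TZVP and allow 0.6 kcal/mol either way for the barrier at ωB97M-V/def2-TZVP: eight of ten or more of the steps counted came within the allowance. With no median added, this step's two barriers, 56.9 kcal/mol and 55.4 kcal/mol, are 1.5 kcal/mol apart; the sum comes to 55.8 kcal/mol with the median, 0.4 kcal/mol away: within the allowance. None of the 266 steps counted is this step.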